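`CO[B:5](OC)[CH2:6]/[CH:2]=[CH:4]/c1cc(F)cc(F)c1`

The bond B5-C4 has to form and the bond B5-C6 has to break in the reaction `CO[B:5](OC)[CH2:6]/[CH:2]=[CH:4]/c1cc(F)cc(F)c1>>CO[B:5](OC)[C@@H:4](c1cc(F)cc(F)c1)[CH:2]=[CH2:6]`. The step drawn here, read from left to right, is a 1,3-borotropic shift of an allylboron compound. In the reactant, boron carries two methoxy groups and is bonded to the methylene end C6 of a three-carbon chain. The other end of that chain, C4, bears a phenyl ring with two fluorine atoms, and the drawn double bond lies between C2 and C4. In the product, C4 carries boron, the ring, C2 and one hydrogen, and it is drawn as a stereocentre. C6 is now a terminal methylene group. C6-C2 rises to a double bond. C2-C4 drops to a single bond. Boron thus ends at the opposite end of the chain, while the ring stays on C4 and the two methoxy groups stay on boron.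

Between these two minima lies a saddle point. How high does it stand above the reactant? Does that height come out as one number, or does it shift when the same structures are evaluated by another method? And what becomes of it when a continuum medium surrounds them?

Any number needs its convention, and here the level is ωB97M-V/def2-TZVP//B3LYP-D3(BJ)/def2-SVP in the gas phase and the energies are given in electronic energy, unless something else is named; a barrier is counted from the reactant at its lowest located minimum. On that footing the step carries a barrier in electronic energy above the reactant at its lowest located minimum at ωB97M-V/def2-TZVP//B3LYP-D3(BJ)/def2-SVP in the gas phase that comes to 42.3 kcal/mol.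

Next the geometries stay fixed, and only the method behind the energy changes. How does the height respond? The barrier in electronic energy above the reactant at its lowest located minimum in the gas phase, always with the saddle point and the minima on both sides as optimised at B3LYP-D3(BJ)/def2-SVP, comes to 43.0 kcal/mol at B3LYP-D3(BJ)/def2-SVP, 47.3 kcal/mol at B3LYP/6-31G(d), 40.5 kcal/mol at M06-2X/6-311+G(d,p), 41.0 kcal/mol at ωB97X-D/def2-SVP and 42.3 kcal/mol at ωB97M-V/def2-TZVP. Each entry can also be set against the level at which the geometries were optimised, which serves as the reference for the shifts that come now. Against that reference, going from B3LYP-D3(BJ)/def2-SVP to B3LYP/6-31G(d)//B3LYP-D3(BJ)/def2-SVP, in electronic energy in the gas phase, raises the barrier, counted from the reactant at its lowest located minimum, by 4.3 kcal/mol. In the same comparison, going from B3LYP-D3(BJ)/def2-SVP to M06-2X/6-311+G(d,p)//B3LYP-D3(BJ)/def2-SVP, in electronic energy in the gas phase, lowers the barrier, counted from the reactant at its lowest located minimum, by 2.4 kcal/mol. Likewise, going from B3LYP-D3(BJ)/def2-SVP to ωB97X-D/def2-SVP//B3LYP-D3(BJ)/def2-SVP, in electronic energy in the gas phase, lowers the barrier, counted from the reactant at its lowest located minimum, by 1.9 kcal/mol.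

The surroundings are the last setting to examine. What does a continuum do to the height of the saddle point? Going from the gas phase to the SMD (solvation model based on density) continuum model of acetonitrile at B3LYP-D3(BJ)/def2-SVP, in electronic energy, moves the barrier, counted from the reactant at its lowest located minimum, by 0.4 kcal/mol, which counts as about the same. For the second solvent, two continuum models are available. Going from the gas phase to a conductor-like polarizable continuum model of toluene at B3LYP-D3(BJ)/def2-SVP, in electronic energy, moves the barrier, counted from the reactant at its lowest located minimum, by 0.5 kcal/mol, which counts as about the same, and going from the gas phase to the SMD (solvation model based on density) continuum model of toluene at B3LYP-D3(BJ)/def2-SVP, in electronic energy, moves the barrier, counted from the reactant at its lowest located minimum, by 0.6 kcal/mol, which counts as about the same.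

Where does the step lead? What remains is the energy of `C=C[C@@H](B(OC)OC)c1cc(F)cc(F)c1` relative to `COB(C/C=C/c1cc(F)cc(F)c1)OC`. The path has a 5.1 kcal/mol reaction energy in electronic energy between the minima at the two ends of the path at B3LYP-D3(BJ)/def2-SVP in the gas phase. The step has a 3.7 kcal/mol reaction energy in electronic energy between the minima at the two ends of the path at ωB97M-V/def2-TZVP//B3LYP-D3(BJ)/def2-SVP in the gas phase.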